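Which bonds change in `N#C[C:4]1(C#N)[CH2:8][N:3]1c1ccccc1>>N#C[C-:4](C#N)[N+:3](c1ccccc1)=[CH2:8]`, and what can be said of the barrier of this step?

Start with the two bonds in question: C4-C8 has to break, and N3-C8 rises to a double bond. As drawn, from left to right, this step is a ring opening of an aziridine to an azomethine ylide.

Take the left-hand structure one atom at a time. The reactant, `N#C[C:4]1(C#N)[CH2:8][N:3]1c1ccccc1`, holds a three-membered ring made of N3, C4 and C8. N3 is joined to both ring carbons, and its third substituent is a phenyl group, so this nitrogen carries no hydrogen. C4 bears two cyano groups and no hydrogen. C8 is a methylene carbon, with two hydrogens beside its two ring neighbours. The two ends of the breaking bond are therefore different: one carbon carries both cyano groups, and the other carries hydrogens alone.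

Now count what goes in and what comes out. One molecule stands on the left and one on the right, with the same atoms on both sides, and no partner joins or leaves.

The right-hand structure, `[CH2:8]=[N+:3](c1ccccc1)[C-:4](C#N)C#N`, is an open chain of C4, N3 and C8, with N3 in the middle. New in it are the double bond between N3 and C8, a formal positive charge on N3 and a formal negative charge on C4. The two formal charges stand on neighbouring atoms, and the molecule as a whole is neutral. C8 is now a methylene end. The phenyl group stays on N3, and the cyano groups on C4 are drawn as they were.

The geometries come from B3LYP-D3(BJ)/def2-SVP; the barriers, electronic energies in the gas phase, count from the reactant at its lowest located minimum. This step's barrier is 24.3 kcal/mol at B3LYP-D3(BJ)/def2-SVP and 24.9 kcal/mol at B3LYP-D3(BJ)/def2-TZVP: it moves by +0.6 kcal/mol. The 57 steps of its class computed alike show +0.6 kcal/mol in the median for that change, eight of ten between 0.0 kcal/mol and +0.6 kcal/mol: this step lies at the upper edge of that span. A next step of this class computed alike: its barrier at B3LYP-D3(BJ)/def2-SVP plus the class's median, give or take 0.6 kcal/mol, is what to expect at B3LYP-D3(BJ)/def2-TZVP: it held in eight of ten or more of these steps. Held against this step: the sum, 24.9 kcal/mol, lies 0.0 kcal/mol from the barrier at B3LYP-D3(BJ)/def2-TZVP, 24.9 kcal/mol: inside the allowance. On the same geometries the more reliable ωB97M-V/def2-TZVP gives this step a barrier of 32.3 kcal/mol.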